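Which way is the barrier of this step corrected, by how much, and what margin do I keep on a further step of its kind?

Look at the ring of six reacting atoms at the saddle point of this step, where the bonds change: `C[C:6](C[CH2:8][C:4](C)(O)[NH2:1])=[O:7]>>[H]/[N:1]=[C:4](\C)O.C[C:6]1([OH:7])C[CH2:8]1`. A carbon-carbon bond forms, a hydrogen-oxygen bond forms, a carbon-carbon bond breaks, a hydrogen-nitrogen bond breaks, a carbon-nitrogen single bond becomes a double bond and a carbon-oxygen double bond becomes a single bond: this step and the other members of its class, steps that start from one molecule, taken from a public data set and computed anew, share this pattern of bonds. The sorting looks at the changing bonds and at which of them share an atom, at nothing beyond in the molecule; the members hold up to 10 non-hydrogen atoms.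

The reactant `C[C:6](=[O:7])C[CH2:8][C:4](C)([NH2:1])O` is one open chain of six carbons with a methyl group at each end. C6 is its ketone carbon, doubly bonded to O7, and it also bears one of those methyl groups. C4 carries the other methyl group, a hydroxyl group and the amino nitrogen N1, and H1 is one of the two hydrogens on N1. C8 is the methylene carbon on C4, and a second methylene carbon, which has no label, joins C8 to C6.

C4-C8 breaks, which divides the chain between two molecules, and C8-C6 forms. N1-H1 breaks and O7-H1 forms. C4-N1 rises to a double bond, and C6-O7 drops to a single bond.

In `[H]/[N:1]=[C:4](\C)O`, C4 now bears a double bond to N1, and N1 bears one hydrogen. The new ring in `C[C:6]1([OH:7])C[CH2:8]1` is three-membered, made of C6, C8 and the second methylene carbon, and C6 now bears a hydroxyl group.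

B3LYP-D3(BJ)/def2-SVP for energies, geometries and harmonic frequencies alike, an ideal gas at 298.15 K and 1 atm; in this class one molecule passes through the saddle point, and barriers count from the minimum at the reactant end of the path. From electronic to Gibbs free energy a barrier adds three changes: zero-point energy, thermal enthalpy, and entropy times minus the temperature. This step's barrier: 67.7 kcal/mol in electronic energy, 63.3 kcal/mol in free energy; the correction is -4.4 kcal/mol. 53 of this class's steps give a median correction of -2.5 kcal/mol; their middle four fifths span -3.8 kcal/mol to -1.2 kcal/mol; the step told here lies under that range. The rule to carry over: electronic barrier less 2.5 kcal/mol gives the barrier in free energy, within 1.3 kcal/mol for at least four in five counted steps. Here: 67.7 kcal/mol less 2.5 kcal/mol leaves 65.2 kcal/mol, against 63.3 kcal/mol computed: 1.9 kcal/mol apart, outside the margin. With the geometries unchanged, a better level, ωB97M-V/def2-TZVP, gives this step an electronic barrier of 75.4 kcal/mol.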